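Student: What does putting a trifluoromethyl group in place of the methyl group on the alkene do to the barrier of this cycloaddition?

Tutor: Let's start with the drawing: `CC(C)(C)[N+:2](=[CH2:6])[O-:1].C[CH:5]=[CH2:8]>>CC(C)(C)[N:2]1[CH2:6][CH2:8][C@@H:5](C)[O:1]1`. In the nitrone, N2 carries a tert-butyl group and is bonded to both C6 and O1. On the alkene, C5 carries the methyl group, and C8 is a plain methylene end. C6-C8 forms and O1-C5 forms, so a ring of five atoms closes. Now swap the alkene for `[CH2:8]=[CH:5]C(F)(F)F`. The nitrone stays as it was, and the group on C5 is now trifluoromethyl. That group sits directly on an atom that gains a bond.

What could one say from the structures alone? The forecaster reasoned that electron density should flow from the nitrone into the empty orbital of the alkene. The forecaster thought a methyl group would do nothing to help that flow. It reasoned that a trifluoromethyl group would pull the empty orbital down in energy and narrow its gap to the filled orbital of the nitrone. The forecaster expected the trifluoromethyl member to have the lower barrier and guessed a size for the gap.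

For the calculation, unless something else is named, barriers are counted from the separated molecules and given in electronic energy, in the gas phase, at ωB97M-V/def2-TZVP//B3LYP-D3(BJ)/def2-SVP. The blind forecast that the trifluoromethyl member would have the lower barrier holds: the barrier in electronic energy above the separated molecules at ωB97M-V/def2-TZVP//B3LYP-D3(BJ)/def2-SVP in the gas phase for the methyl member, 11.9 kcal/mol, is higher than that for the trifluoromethyl member, 9.6 kcal/mol. As to the size of the gap, the blind forecast of 2.5 kcal/mol for the gap by which the trifluoromethyl member would lie below the other, both barriers taken in electronic energy above the separated molecules at ωB97M-V/def2-TZVP//B3LYP-D3(BJ)/def2-SVP in the gas phase, came out 0.2 kcal/mol too large, which counts as a hit. In the calculation, the barrier in electronic energy above the separated molecules at ωB97M-V/def2-TZVP//B3LYP-D3(BJ)/def2-SVP in the gas phase of the trifluoromethyl member lies 2.3 kcal/mol below that of the methyl member.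

Now let's look at each transition state, beginning at the carbon that carries the group, where O1-C5 forms. The methyl member shows 2.13 Å for C6-C8 and 2.16 Å for O1-C5 at the transition state of the methyl member. The trifluoromethyl member shows 2.09 Å for C6-C8 and 2.13 Å for O1-C5 at the transition state of the trifluoromethyl member. To compare progress, note that bond orders are Wiberg bond orders in the IAO basis, at B3LYP-D3(BJ)/def2-SVP. On that footing, the two members are about the same in the O1-C5 distance, the share of its change in bond order that C6-C8 has made and the share of its change in bond order that O1-C5 has made, all at the transition state. Then comes the other new bond, at the methylene end of the alkene, where C6-C8 at the transition state of the trifluoromethyl member, 2.09 Å, is shorter than that bond at the transition state of the methyl member, 2.13 Å. As for the place on the path, the transition state is early in both members.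

Where does the step end? The calculation has the reaction energy in electronic energy between the separate, relaxed molecules of the two sides at ωB97M-V/def2-TZVP//B3LYP-D3(BJ)/def2-SVP in the gas phase for the methyl member, -35.9 kcal/mol, and that for the trifluoromethyl member, -36.0 kcal/mol, are about the same. Finally, with the energies taken at the level of the geometries, the barrier in electronic energy above the separated molecules at B3LYP-D3(BJ)/def2-SVP in the gas phase for the methyl member, 6.9 kcal/mol, is higher than that for the trifluoromethyl member, 4.0 kcal/mol.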